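Look at the reactant as drawn, `C/[CH:6]=[CH:5]/[CH2:7][O:1]/[CH:8]=[CH:2]\c1cccnc1`, and ask what sits on the reacting atoms. O1 is an ether oxygen joined to the methylene carbon C7 on one side and to the alkene carbon C8 on the other. C8 is double-bonded to C2, and C2 carries a pyridyl ring. On the other arm, C7 is bonded to C5, C5 is double-bonded to C6, and C6 carries a methyl group. You have an allyl vinyl ether, then, with one substituent on each carbon that is to be joined.

Now the product, `C[C@@H:6]([CH:5]=[CH2:7])[C@H:2](c1cccnc1)[CH:8]=[O:1]`. What has happened? C2-C6 forms and O1-C7 breaks. C8-O1 rises to a double bond, which gives the aldehyde. C7-C5 rises to a double bond as well, and that gives the vinyl end. C2-C8 drops to a single bond, and C5-C6 drops to a single bond. The six reacting atoms make up a ring at the transition state, and its shape is a chair.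

What would somebody say who sees only these drawings? A forecaster reasoned that the pyridyl ring on C2 would stabilise radical or anionic character growing at that carbon and should push the bond-forming part along. It thought that the methyl group on C6 would help mildly in the same sense. The forecaster judged that no group would much support a cation at C7 or an alkoxide-like oxygen, so it expected no dissociative extreme. From this the forecaster concluded that C2-C6 would change before O1-C7, and it expected a central transition state. It expected one transition state with no intermediate, so the path should run in one stage. The forecaster reasoned that the two substituents should bring the barrier of a plain allyl vinyl ether down somewhat, and it guessed a value accordingly.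

Before you walk the path, two conventions. For the energies, the level is B3LYP-D3(BJ)/def2-SVP in the gas phase and the energies are given in electronic energy, unless something else is named; a barrier is counted from the minimum at the reactant end of the path. For the bonds, bond orders are Wiberg bond orders in the IAO basis and charges are IAO charges.

Start at the reactant end and keep your eye on the two carbons to be joined and on the ether linkage: at 1% of the stretch of the path in which the bonds change the electronic energy at B3LYP-D3(BJ)/def2-SVP in the gas phase is 10.6 kcal/mol above the minimum at the reactant end of the path, with C2-C6 at 2.81 Å (bond order 0.03), O1-C7 at 1.51 Å (0.85). Where along the way does the top come? In the calculation the transition state comes at 40% of the stretch of the path in which the bonds change. How high is it? The path's own summit is a 23.6 kcal/mol barrier in electronic energy above the minimum at the reactant end of the path at B3LYP-D3(BJ)/def2-SVP in the gas phase. Single-point energies on the same geometries yield a 30.1 kcal/mol barrier in electronic energy above the minimum at the reactant end of the path at ωB97M-V/def2-TZVP//B3LYP-D3(BJ)/def2-SVP in the gas phase. On the height, the blind forecast of 24.0 kcal/mol for the barrier in electronic energy above the minimum at the reactant end of the path at B3LYP-D3(BJ)/def2-SVP in the gas phase lies 0.4 kcal/mol over the calculated value and counts as a hit.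

Which of the two bonds moves first? Two markers answer that: O1-C7 reaches half of its change at 30% of the stretch of the path in which the bonds change, and C2-C6 reaches half of its change at 63% of that stretch. As to the sequence, the blind forecast that C2-C6 would change before O1-C7 along the path does not hold: along the path O1-C7 changes before C2-C6. The forecast that the transition state would be central holds: judged by how far the bond changes have come, the transition state is central.

Is there any resting place between the ends? Concerning the form of the path, the forecast that the path would run in one stage holds: the path runs in one stage.

Go on to the product end and look at the same two pairs of atoms once again: at 99% of the stretch of the path in which the bonds change the electronic energy at B3LYP-D3(BJ)/def2-SVP in the gas phase is 0.0 kcal/mol above the minimum at the reactant end of the path, with C2-C6 at 1.69 Å (bond order 0.86), O1-C7 at 2.60 Å (0.02).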